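When the carbon radical of the substrate meets the acrylonitrile, at what separation do the two reacting carbons stand at the transition state, and how high is the barrier to reach it? The step as drawn is `[CH:1](CCC(=O)Nc1ccccc1)NS(c1ccc(C)cc1)(=O)=O.[CH:3](C#N)=[CH2:6]>>S(c1ccc(cc1)C)(=O)(N[C@H:1](CCC(=O)Nc1ccccc1)[CH2:6][CH:3]C#N)=O`. In kind, the step is an addition of a carbon radical to an alkene that bears an acceptor group. Which atoms carry the change, and which groups sit beside them? In the substrate, C1 bears one hydrogen, the sulfonamide nitrogen and a chain of two methylene groups that runs on to an amide carbonyl with a phenyl group on its nitrogen. In the acrylonitrile, C6 is the terminal methylene carbon and C3 bears the cyano group. One bond forms, C1-C6, and C6-C3 becomes a single bond. In the product, C3 bears one hydrogen and the cyano group, and the unpaired electron sits there. The drawing leaves the geometry open: how long is the new bond at the saddle point, and how much has C6-C3 changed there? For the alkene bond, the reactant has C6-C3 measuring 1.33 Å at the start of the path. The saddle point shows C1-C6 of length 2.27 Å at the saddle point and C6-C3 at 1.36 Å in the transition state. On the product side, the computed structure has a C1-C6 length of 1.54 Å at the product end and C6-C3 at 1.49 Å at the product end. How high does the energy stand at that saddle point, and where does the step finish? Here, gas-phase electronic energy is meant, measured from the partners' complex. The neural network potential OrbMol v2 yielded both energies and geometries. The calculation yields a barrier of 12.0 kcal/mol. For the step as a whole, the computed result is a reaction energy that comes to -16.9 kcal/mol from the first minimum to the last. A single arrangement and conformer of the partners was followed, and a lower one may exist. The potential imitates ωB97M-V/def2-TZVPD.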